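In the reactant `[C-:9]#[N+:4][CH2:3]CC(=O)C(F)(F)F`, the reacting carbon C3 is a methylene carbon. On one side it is bonded to a second methylene group, which is joined to a carbonyl carbon carrying a trifluoromethyl group. On its other side C3 is bonded to N4. N4 is triply bonded to the terminal carbon C9, and the structure as drawn has a formal positive charge on N4 and a formal negative charge on C9. In the product `[N:4]#[C:9][CH2:3]CC(=O)C(F)(F)F`, C3 is bonded to C9, C9 is triply bonded to N4, and neither atom carries a formal charge. C3-C9 forms and C3-N4 breaks, while N4 and C9 remain bonded to each other on both sides of the arrow. The carbonyl carbon and the trifluoromethyl group are drawn the same way on both sides. The step drawn here, read from left to right, is a rearrangement of an isocyanide to a nitrile. How high is the saddle point between these two structures, and what number does the barrier take when the same geometries are evaluated at other levels? What follows is electronic energy at ωB97M-V/def2-TZVP on geometries from B3LYP-D3(BJ)/def2-SVP in the gas phase wherever nothing else is named, with each barrier counted from the reactant at its lowest located minimum. In the calculation, the step has a 38.1 kcal/mol barrier in electronic energy above the reactant at its lowest located minimum at ωB97M-V/def2-TZVP//B3LYP-D3(BJ)/def2-SVP in the gas phase. The same three structures can now be taken through other levels. Side by side, the barrier in electronic energy above the reactant at its lowest located minimum in the gas phase, always with the saddle point and the minima on both sides as optimised at B3LYP-D3(BJ)/def2-SVP, comes to 43.9 kcal/mol at B3LYP-D3(BJ)/def2-SVP, 40.5 kcal/mol at B3LYP-D3(BJ)/def2-TZVP, 40.2 kcal/mol at M06-2X/6-31G(d), 40.3 kcal/mol at ωB97X-D/6-311+G(d,p) and 38.1 kcal/mol at ωB97M-V/def2-TZVP. The level that supplied the geometries serves as a common reference for three shifts. With the functional kept and the basis set changed, set against B3LYP-D3(BJ)/def2-SVP, B3LYP-D3(BJ)/def2-TZVP//B3LYP-D3(BJ)/def2-SVP lowers the barrier, counted from the reactant at its lowest located minimum, by 3.4 kcal/mol, both in electronic energy in the gas phase. Both functional and basis set differ in the other two comparisons. For the first of these, set against B3LYP-D3(BJ)/def2-SVP, M06-2X/6-31G(d)//B3LYP-D3(BJ)/def2-SVP lowers the barrier, counted from the reactant at its lowest located minimum, by 3.7 kcal/mol, both in electronic energy in the gas phase. For the second, set against B3LYP-D3(BJ)/def2-SVP, ωB97X-D/6-311+G(d,p)//B3LYP-D3(BJ)/def2-SVP lowers the barrier, counted from the reactant at its lowest located minimum, by 3.6 kcal/mol, both in electronic energy in the gas phase.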